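What does the step `FC(F)(F)[S@@:2](=[O:6])[S:1][CH2:9]c1ccccc1>>FC(F)(F)[S:2][OH:6].c1ccc([CH:9]=[S:1])cc1` look like at its transition state, and how high is its barrier?

On seeing these structures, the forecaster pictured the sulfinyl oxygen O6 reaching over to H9 on C9. Let us read the drawing slowly before going on. On the left, S2 carries O6, the trifluoromethyl group and S1, and S1 is joined to C9, which bears the phenyl ring and H9. On the right stand two molecules, `[OH:6][S:2]C(F)(F)F` and `[S:1]=[CH:9]c1ccccc1`. In the first of these, the former H9 sits on O6, and S2-O6 has dropped from a double bond to a single bond. In the second, C9 and S1 are joined by a double bond. As drawn, from left to right, this step is a syn elimination of a thiosulfinate over five centres, giving a thiocarbonyl compound and a sulfenic acid.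

Now follow the forecaster's reasoning, one thought at a time. It pictured a ring of five atoms: O6, S2, S1, C9 and H9. The forecaster reasoned that H9 would move to O6 while S1-S2 stretched and broke, and, probably mistakenly, that the electrons freed on S1 would go into the new double bond to C9 (in the usual picture the H9-C9 electrons make that bond, and the S1-S2 pair leaves with S2). It then weighed the groups against each other. The forecaster argued that the phenyl ring would weaken H9-C9 and stabilize the new double bond, which should lower the barrier. The trifluoromethyl group on S2 was thought to make O6 a poorer proton acceptor, and that should raise the cost of moving the hydrogen. The forecaster judged S1-S2 to be weak and cheap to break, but it expected the weak thiocarbonyl double bond to exact a price of its own. The forecaster inferred a figure for the barrier from these opposing effects. For the geometry, it expected H9 to stand roughly midway between C9 and O6, and it guessed a length for H9-O6 on that picture. S1-S2 should be clearly stretched at that point but still unsevered, and the forecaster guessed a length for that bond too. The forecaster assumed that bond making and bond breaking would stay balanced, and it concluded that the transition state would be central.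

With that forecast in hand, we can open the calculation. Your question about height comes up now. What follows is free energy (low modes after Grimme, 1 M) at ωB97M-V/def2-TZVP on geometries from B3LYP-D3(BJ)/def2-SVP in the gas phase, with each barrier counted from the reactant at its lowest located minimum, wherever nothing else is named.

With the saddle point and the minima on both sides kept as optimised at B3LYP-D3(BJ)/def2-SVP, the barrier in free energy (low modes after Grimme, 1 M) above the reactant at its lowest located minimum in the gas phase comes to 11.5 kcal/mol at B3LYP-D3(BJ)/def2-SVP, 11.7 kcal/mol at PBE0-D3(BJ)/def2-SVP, 18.1 kcal/mol at ωB97X-D/6-311+G(d,p), 23.5 kcal/mol at ωB97X-D/def2-TZVP and 23.2 kcal/mol at ωB97M-V/def2-TZVP. The blind forecast of 31.0 kcal/mol for the barrier in free energy (low modes after Grimme, 1 M) above the reactant at its lowest located minimum at ωB97M-V/def2-TZVP//B3LYP-D3(BJ)/def2-SVP in the gas phase was 7.8 kcal/mol too high. For the step as a whole, the calculation arrives at a -1.1 kcal/mol reaction energy between the separate, relaxed molecules of the two sides, in free energy (low modes after Grimme, 1 M) at ωB97M-V/def2-TZVP//B3LYP-D3(BJ)/def2-SVP in the gas phase.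

Now for your other question, the look of the saddle point. What moves there? The optimised structure has a single imaginary frequency of 1103i cm-1. In that mode, H9-O6 makes up 51% of the stretching of the three forming and breaking bonds in the imaginary mode, H9-C9 makes up 49% of the stretching of the three forming and breaking bonds in the imaginary mode and S1-S2 makes up 0% of the stretching of the three forming and breaking bonds in the imaginary mode.

Let us follow the hydrogen across the ring. On the carbon side, the path opens with H9-C9 at 1.10 Å at the reactant end of the path, and the saddle point has H9-C9 at 1.33 Å at the transition state. On the oxygen side, the path ends with H9-O6 at 0.98 Å at the product end of the path, and the saddle point has H9-O6 at 1.27 Å at the transition state. The forecast of 1.25 Å for H9-O6 was 0.02 Å too short, which counts as a hit.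

Turning to the sulfur pair, the path opens with S1-S2 at 2.18 Å at the reactant end of the path, and the saddle point has S1-S2 at 2.56 Å at the transition state. The forecast of 2.60 Å for S1-S2 was 0.04 Å too long, which counts as a hit.

Lengths are one measure, and electrons give us another. By bond order is meant the Wiberg bond order in the IAO basis, by charge the IAO charge, at B3LYP-D3(BJ)/def2-SVP. The saddle point has H9-O6 with a bond order of 0.41 at the transition state, H9-C9 with a bond order of 0.47 and S1-S2 with a bond order of 0.42. The remaining ring bonds have C9-S1 with a bond order of 1.31 and S2-O6 with a bond order of 1.13. For the charges, the reactant end of the path has S2 with a charge of 0.92 e at the reactant end of the path and H9 with a charge of 0.17 e. The saddle point has S2 with a charge of 0.67 e at the transition state and H9 with a charge of 0.25 e.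

That leaves the overall shape of the step. The path has a single stage, and H9-O6, H9-C9 and S1-S2 are about equally far along at the transition state. On average the three forming and breaking bonds stand at 48% of their change in bond order at the transition state, with a synchronicity of 0.99 at the transition state. The blind forecast that the transition state would be central holds: the saddle point is central.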